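Bonds to make and break in `Cc1ccc(/[CH:8]=[CH:5]/[CH2:1][B:7]2OCCO2)cc1>>Cc1ccc([C@H:8]([CH:5]=[CH2:1])[B:7]2OCCO2)cc1`: B7-C8 forms, B7-C1 breaks. As drawn, from left to right, this step is a 1,3-borotropic shift of an allylboron compound.

Note to self, reading the reactant from the left of the arrow. The backbone is a chain of three carbons, C1, C5 and C8. C1 is a methylene carbon that carries boron B7 and has a single bond to C5. C5 bears one hydrogen and a double bond to C8, and that alkene is drawn trans, with C1 on one end and the benzene ring on the other. C8 bears one hydrogen and the benzene ring, which has a methyl group para to the chain. B7 has three neighbours: C1 and two oxygens. Those oxygens belong to a five-membered ring of boron, oxygen, two methylene carbons and oxygen, a dioxaborolane, and the two carbons of that ring are joined to each other. Neither this ring nor the benzene ring has a bond on the list of changes.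

The other two changes are in the chain: C1-C5 rises to a double bond and C5-C8 drops to a single bond. Hydrogens stay put: C1 has two on both sides of the arrow, C5 one, C8 one. New in the product: C8 is a stereocentre, drawn with one configuration, bearing boron, hydrogen, the benzene ring and C5, and C1 is now the methylene end of a vinyl group.

Barriers from the reactant at its lowest located minimum, in electronic energy, in the gas phase, on geometries optimised at B3LYP-D3(BJ)/def2-SVP. This step's barrier is 38.9 kcal/mol at M06-2X/def2-TZVP and 40.4 kcal/mol at ωB97M-V/def2-TZVP: it moves by +1.5 kcal/mol. The class's own record, 49 steps computed alike: a median move of +1.6 kcal/mol, eight of ten from +1.3 kcal/mol to +1.7 kcal/mol: this step lies inside that span. A next step of this class computed alike: its barrier at M06-2X/def2-TZVP plus the class's median, give or take 0.3 kcal/mol, is what to expect at ωB97M-V/def2-TZVP: it held in eight of ten or more of these steps. This step's own sum, 40.5 kcal/mol, misses its barrier at ωB97M-V/def2-TZVP by 0.1 kcal/mol: within the allowance; without the median added the miss is 1.5 kcal/mol; this step is one of the 49 steps counted.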